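Let us start from what the forecaster had in front of it: the drawn structures, the list of bonds that change, the level and the medium, and no number from the calculation. Here is the step on the board: `C[C:6](N)([CH:5]=[C:4](N)N)[NH2:7]>>C/[C:6](N)=[CH:5]\[C:4](N)(N)[NH2:7]`.

We read the drawing. On the left C6 is a saturated carbon bearing a methyl group, an amino group, the amino group of N7, and C5. C5 is joined by a double bond to C4, and C4 carries two further amino groups. On the right N7 stands on C4, which now bears three nitrogens, and C6 keeps its methyl group and its other amino group. So C4-N7 forms and C6-N7 breaks, while C4-C5 drops to a single bond and C6-C5 rises to a double bond. We are looking at a nitrogen moving from one end of a three-carbon chain to the other.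

The forecaster reasoned that this single migration of a neutral group over three carbons should be electronically disfavoured. It reasoned that the amino groups on C4 and C6 should ease the shift. The forecaster pictured the three carbons as an allyl cation stabilised at both ends by nitrogen lone pairs, with the departing nitrogen carrying the negative charge. The forecaster argued that this ion-pair character would make the bridge easier to bear than in a plain hydrocarbon. It still expected a cost, since the nitrogen would have to hold two long partial bonds and deliver its lone pair to a carbon gaining a third nitrogen. The forecaster judged that these two effects would fix the height of the barrier.

The forecaster reasoned that trading one nitrogen-bearing carbon for another should change the energy only slightly, and that this small bias would leave a roughly symmetric bridge. It expected a central transition state, with C4-N7 the longer of the two partial bonds.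

Now to the calculation. Before we write any energy down, we fix the convention: energies are given in electronic energy at M06-2X/def2-TZVP//B3LYP-D3(BJ)/def2-SVP in the gas phase, unless something else is named, and a barrier is counted from the minimum at the reactant end of the path. How high is the climb? The barrier in electronic energy above the minimum at the reactant end of the path in the gas phase, always with the saddle point and the minima on both sides as optimised at B3LYP-D3(BJ)/def2-SVP, comes to 62.5 kcal/mol at B3LYP-D3(BJ)/def2-SVP, 65.1 kcal/mol at ωB97M-V/def2-TZVP and 66.7 kcal/mol at M06-2X/def2-TZVP. The blind forecast of 38.0 kcal/mol for the barrier in electronic energy above the minimum at the reactant end of the path at M06-2X/def2-TZVP//B3LYP-D3(BJ)/def2-SVP in the gas phase came out 28.7 kcal/mol too low. Across the step as a whole we note a reaction energy of 5.3 kcal/mol in electronic energy between the minima at the two ends of the path at M06-2X/def2-TZVP//B3LYP-D3(BJ)/def2-SVP in the gas phase.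

Now the saddle point itself. The reacting atoms N7, C6, C5 and C4 form a ring of four atoms there. The optimised structure has a single imaginary frequency of 333i cm-1. Of the stretching of the two forming and breaking bonds in the imaginary mode, C4-N7 makes up 53%.

We take the breaking bond next. Along the path we read C6-N7 at 1.48 Å at the reactant end of the path, and then C6-N7 at 2.49 Å at the transition state. The forecast of 2.05 Å for C6-N7 came out 0.44 Å too short. The forming bond we read from the other end of the path, with C4-N7 at 1.47 Å at the product end of the path, and then C4-N7 at 2.48 Å at the transition state. The forecast of 2.15 Å for C4-N7 came out 0.33 Å too short. Placed side by side, C4-N7 at the transition state, 2.48 Å, and C6-N7, 2.49 Å, are about the same.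

Charges and bond orders come next, and here charges are IAO charges and bond orders are Wiberg bond orders in the IAO basis, at B3LYP-D3(BJ)/def2-SVP. On N7 the calculation has a charge of -0.55 e on N7 at the reactant end of the path, and then a charge of -0.89 e on N7 at the transition state. For C4 we write a charge of 0.23 e on C4 at the reactant end of the path, and then a charge of 0.33 e on C4 at the transition state. For C6 we write a charge of 0.24 e on C6 at the reactant end of the path, and then a charge of 0.23 e on C6 at the transition state.

The partial bonds to N7 carry a C4-N7 bond order of 0.23 and a C6-N7 bond order of 0.24. Within the chain the computed structure holds a C4-C5 bond order of 1.29 and a C6-C5 bond order of 1.39.

How far has each bond come? C4-N7 has covered 23% of the way to its product bond order, and C6-N7 has covered 75% of the way to its product bond order. The path runs in one stage, and along the path C6-N7 changes before C4-N7. The two forming and breaking bonds have made 49% of their change in bond order on average at the transition state. The blind forecast that the transition state would be central holds: the transition state is central.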